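`FC(F)(F)c1cccc([C:5]#[N+:7][O-:9])c1.FC(F)(F)[C:3]#[CH:1]`

Let us put the ring of five atoms on the board: C5, N7 and O9 from one molecule, C3 and C1 from the other. The reaction as drawn is `FC(F)(F)c1cccc([C:5]#[N+:7][O-:9])c1.FC(F)(F)[C:3]#[CH:1]>>FC(F)(F)c1cccc(-[c:5]2[n:7][o:9][c:3](C(F)(F)F)[cH:1]2)c1`. As drawn, from left to right, this step is a 1,3-dipolar cycloaddition of a nitrile oxide to an alkyne.

We read the left side atom by atom. In `[O-:9][N+:7]#[C:5]c1cccc(C(F)(F)F)c1`, C5 carries a benzene ring, and that ring carries a trifluoromethyl group meta to C5. C5 has a triple bond to N7, which bears a formal positive charge, and N7 has a single bond to O9, which bears a formal negative charge. In `[CH:1]#[C:3]C(F)(F)F`, C1 and C3 share a triple bond; C1 carries one hydrogen, and C3 carries the second trifluoromethyl group.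

On the right, `FC(F)(F)c1cccc(-[c:5]2[cH:1][c:3](C(F)(F)F)[o:9][n:7]2)c1` has all five atoms in one ring. C5 is bonded to N7, C1 and the benzene ring. C3 is bonded to O9, C1 and its trifluoromethyl group, and C1 keeps its hydrogen. Two bonds form, C5-C1 and O9-C3, and they join the two ends of the chain C5, N7, O9 to the two alkyne carbons. C5-N7, N7-O9 and C1-C3 remain in the ring as links between neighbours.

This ring is what we watch from here on, and we need two conventions on the board, one for energies and one for bonds. What follows is electronic energy at B3LYP-D3(BJ)/def2-SVP in the gas phase, with each barrier counted from the complex of the two partners, wherever nothing else is named. Charges are IAO charges and bond orders are Wiberg bond orders in the IAO basis.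

What lengths do C5-C1 and O9-C3 show on the climb? 25% of the way along the stretch of the path in which the bonds change, the electronic energy at B3LYP-D3(BJ)/def2-SVP in the gas phase lies 16.6 kcal/mol above the complex of the two partners; C5-C1 measures 2.25 Å (bond order 0.24), O9-C3 measures 2.31 Å (0.18).

Where does the transition state lie? The transition state comes at 26% of the stretch of the path in which the bonds change.

How early or late is that saddle point? At the transition state the two forming bonds stand, on average, at 19% of their change in bond order; under 40% counts as early and over 60% as late, so it is early; the per cent of the stretch measures something else, the place on the way.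

And how high is it? The calculation gives a barrier of 16.7 kcal/mol above the complex of the two partners, in electronic energy at B3LYP-D3(BJ)/def2-SVP in the gas phase. Beside it stands a barrier of 17.7 kcal/mol above the complex of the two partners, in electronic energy at ωB97M-V/def2-TZVP//B3LYP-D3(BJ)/def2-SVP in the gas phase. Along the path the bonds change in one stage.

What do C5-C1 and O9-C3 show once we are past the transition state? 74% of the way along the stretch of the path in which the bonds change, the electronic energy at B3LYP-D3(BJ)/def2-SVP in the gas phase lies 23.9 kcal/mol below the complex of the two partners; C5-C1 measures 1.63 Å (bond order 1.00), O9-C3 measures 1.81 Å (0.77). From the point at 74% of that stretch the energy has 52.3 kcal/mol yet to fall to the minimum at the product end of the path. The path carries a reaction energy of -76.2 kcal/mol between the minima at the two ends of the path, in electronic energy at B3LYP-D3(BJ)/def2-SVP in the gas phase.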